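In `[H]/[N:1]=[CH:8]/O` the nitrogen N1 carries one hydrogen and is doubly bonded to C8, a carbon that bears a hydroxyl group and one hydrogen. In `N[CH:4]=[O:9]` the carbon C4 carries an amino group and one hydrogen and is doubly bonded to the oxygen O9. The product `N[CH:4]1[O:9][CH:8](O)[NH:1]1` contains both molecules, joined at two places. C4-N1 forms and O9-C8 forms. C4-O9 drops to a single bond, and C8-N1 drops to a single bond. The hydroxyl group stays on C8, the amino group stays on C4, and N1 keeps its hydrogen. At the saddle point the reacting atoms N1, C8, O9 and C4 form a ring of four atoms. The saddle point and the minima on both sides of it were optimised at B3LYP-D3(BJ)/def2-SVP in the gas phase; each further level is a single point on those geometries. Two questions are open. How high is the climb from the two separate molecules to this four-membered arrangement? How much does that number move when the level is changed while the geometries stay as they are? For what comes next, energies are given in electronic energy at B3LYP-D3(BJ)/def2-SVP in the gas phase, unless something else is named, and a barrier is counted from the separated molecules. The calculation gives a 45.9 kcal/mol barrier in electronic energy above the separated molecules at B3LYP-D3(BJ)/def2-SVP in the gas phase. On the same geometries the calculation then gives a 47.0 kcal/mol barrier in electronic energy above the separated molecules at M06-2X/def2-TZVP//B3LYP-D3(BJ)/def2-SVP in the gas phase. The third level gives a 46.2 kcal/mol barrier in electronic energy above the separated molecules at ωB97M-V/def2-TZVP//B3LYP-D3(BJ)/def2-SVP in the gas phase. Next come the shifts, with the levels taken in the same order. Set against B3LYP-D3(BJ)/def2-SVP, M06-2X/def2-TZVP//B3LYP-D3(BJ)/def2-SVP raises the barrier, counted from the separated molecules, by 1.1 kcal/mol, both in electronic energy in the gas phase. Set against B3LYP-D3(BJ)/def2-SVP, ωB97M-V/def2-TZVP//B3LYP-D3(BJ)/def2-SVP moves the barrier, counted from the separated molecules, by 0.3 kcal/mol, which counts as about the same, both in electronic energy in the gas phase.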